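`[RhH2+:1]<-1<-2(<-[OH]C)(<-[CH:4](=[CH2:3]2)CSC(=S)n2c3ccccc3nc2)<-[P:6](c2ccccc2)(CC[P:5]1(c1ccccc1)c1ccccc1)c1ccccc1`

Next to the metal I find H1, a second hydride, and the side-on alkene C3-C4. Here is the step: `[RhH2+:1]<-1<-2(<-[OH]C)(<-[CH:4](=[CH2:3]2)CSC(=S)n2c3ccccc3nc2)<-[P:6](c2ccccc2)(CC[P:5]1(c1ccccc1)c1ccccc1)c1ccccc1>>[RhH+:1]<-1(<-[OH]C)([C@H:4](CSC(=S)n2c3c(cccc3)nc2)[CH3:3])<-[P:5](c2ccccc2)(c2ccccc2)CC[P:6]1(c1ccccc1)c1ccccc1`. In the starting complex Rh1 carries bis(diphenylphosphino)ethane and methanol. I follow C4 outward. It carries a methylene, then a sulfur, then a thiocarbonyl carbon tied to a benzimidazole nitrogen. The drawing shows an insertion of an alkene into one rhodium-hydrogen bond of a cationic dihydride. The whole is a cation with one charge, taken without a counterion. The neural network potential OrbMol v2 supplied both energies and geometries. One arrangement of the ligands was computed. The alkene starts lined up with the bond from Rh1 to H1, so no turn is in the barrier.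

The forecaster had the kind of step, the drawing and a short note on the start, and no number. It took the metal for a crowded, electron-poor centre whose hydride pushed hard, and it judged the alkene activated, with little reorganisation ahead and an early, low shift to follow. It sent H1 to the terminal C3 and Rh1 fully onto the substituted C4, a secondary alkyl, and it counted that as the poorer regiochemistry on steric grounds, with the side chain and phenyl rings pressing on the metal. The sulfur-bearing methylene, it reasoned, still made C4 a fair metal-bound carbon. Trading a metal-hydride bond and the alkene pi bond for a carbon-hydrogen bond and a metal-alkyl bond looked clearly downhill, though the unsaturated cation at the end, helped perhaps by a weak agostic contact, capped the gain. At the saddle point it wanted Rh1-H1 only moderately stretched, as an early transition state demands.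

Now I open the calculation. C3-H1 forms, and Rh1-H1 and Rh1-C3 pass into an agostic contact. OrbMol v2 approximates ωB97M-V/def2-TZVPD, and a small network taught at that level on similar steps corrected its electronic energies. I turn to the energies. The scale is gas-phase electronic energy, from the starting form. The step has to cross a 3.5 kcal/mol barrier. A single starting conformer stands behind the barrier. For the barrier the guess stood at 7.0 kcal/mol, 3.5 kcal/mol too high. The step ends 1.4 kcal/mol below its start. On end minus start the forecaster offered -11.0 kcal/mol, which is 9.6 kcal/mol too low. Electronic energies contain no zero-point energy, while a hydrogen moves in this step.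

Then the lengths. I start with the hydrogen on the move. Before the step Rh1-H1 is 1.57 Å, at the transition state 1.62 Å, after the step 1.81 Å. For Rh1-H1 in the transition structure the forecast was 1.67 Å, 0.05 Å too long. The saddle-point length of C3-H1 is left out, as the method fixes it less well. After the step C3-H1 measures 1.20 Å. Now the carbons. At the transition state Rh1-C3 stands at 2.23 Å; it is 2.26 Å before the step and 2.30 Å after the step. It is not drawn, but at the end H1 and C3 are still held by Rh1, an agostic contact. Rh1-C4 moves from 2.16 Å in the transition state to 2.08 Å after the step. C4-C3 stands at 1.42 Å at the saddle, against 1.38 Å before the step and 1.49 Å after the step. The phosphorus pair comes last. At the transition state Rh1-P5 comes to 2.33 Å; it is 2.38 Å before the step and 2.24 Å after the step. Rh1-P6 runs from 2.27 Å before the step to 2.30 Å in the transition state and to 2.35 Å after the step. That is my whole view. Only this step of the cycle was computed.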